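Question: for the step `C[C:3]#[N+:6][CH2-:9].C1C[C:5](=[O:1])C1>>C[C:3]1=[N:6][CH2:9][O:1][C:5]12CCC2`, which bonds change, how far has each come at the transition state, and how high is the barrier?

Answer: begin with the frontier orbitals of the two molecules, once they have names: partner A is `[CH2-:9][N+:6]#[C:3]C`, which bears C3, N6 and C9, and partner B is `[O:1]=[C:5]1CCC1`, which bears O1 and C5. The calculation places the HOMO of partner A at -5.3 eV at B3LYP-D3(BJ)/def2-SVP and the HOMO of partner B at -6.8 eV at B3LYP-D3(BJ)/def2-SVP. Their empty counterparts are the LUMO of partner A at -0.1 eV at B3LYP-D3(BJ)/def2-SVP and the LUMO of partner B at -0.8 eV at B3LYP-D3(BJ)/def2-SVP. Which filled orbital lies closer to the empty orbital of the other molecule? The gap from the HOMO of partner A to the LUMO of partner B at B3LYP-D3(BJ)/def2-SVP, 4.6 eV, is smaller than the gap from the HOMO of partner B to the LUMO of partner A at B3LYP-D3(BJ)/def2-SVP, 6.6 eV.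

As drawn, from left to right, this step is a 1,3-dipolar cycloaddition of a nitrile ylide to a carbonyl group.

Reading the drawing, two bonds must form: C3-C5 and C9-O1. C3 carries a methyl group and stands at one end of the chain of atoms C3, N6 and C9, and C9 is a methylene end. C5 is the carbonyl carbon of a four-membered ring, and O1 is its oxygen. C5-O1 drops to a single bond, and C3-N6 drops from a triple to a double bond. The drawn product holds a new five-membered ring that shares one carbon with the four-membered ring. Three questions remain open. Do the two new bonds grow at one pace? Which of them has come further at the saddle point? Where between the two ends of the path does that saddle point lie?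

The optimised saddle point has lengths of 2.09 Å for C3-C5 and 2.46 Å for C9-O1 at the transition state. The finished ring has C3-C5 measuring 1.52 Å at the product end of the path and C9-O1 measuring 1.42 Å. To follow the bonds by their orders, one convention is needed: the charges are IAO charges and the bond orders are of Wiberg's kind, in the IAO basis, at B3LYP-D3(BJ)/def2-SVP. The saddle-point structure holds C3-C5 with a bond order of 0.37 at the transition state and C9-O1 with a bond order of 0.16. Two existing bonds at the reacting atoms appear as C5-O1 with a bond order of 1.62 and C9-N6 with a bond order of 1.58. On the scale of the whole change, C3-C5 has made 38% of its change in bond order, and C9-O1 has made 16% of its change in bond order. Along the path C3-C5 changes before C9-O1, and the path runs in one stage. The two forming bonds have made 27% of their change in bond order on average at the transition state, and this is an early transition state.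

Which way has charge moved by this point? Partner A has given up 0.29 e of charge at the transition state, and partner B has taken up 0.29 e of charge at the transition state.

The energies come next. Unless something else is named, an energy here is an electronic energy at ωB97M-V/def2-TZVP on geometries from B3LYP-D3(BJ)/def2-SVP in the gas phase, and a barrier is counted from the complex of the two partners. What does it cost to bend each partner into its saddle-point shape? The electronic distortion energy of partner A at B3LYP-D3(BJ)/def2-SVP in the gas phase, 9.7 kcal/mol, and that of partner B, 10.3 kcal/mol, are about the same. Set against that cost is an electronic interaction energy of -19.0 kcal/mol between the two distorted partners at the transition state at B3LYP-D3(BJ)/def2-SVP in the gas phase.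

How high is the step? The calculation gives a barrier of 8.7 kcal/mol in electronic energy above the complex of the two partners at ωB97M-V/def2-TZVP//B3LYP-D3(BJ)/def2-SVP in the gas phase. Where does the step end? The path closes with a reaction energy in electronic energy between the minima at the two ends of the path at ωB97M-V/def2-TZVP//B3LYP-D3(BJ)/def2-SVP in the gas phase that comes to -54.8 kcal/mol.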